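`Clc1c2[c:8]([cH:7]cc1OCC(O)=O)[c:2]([n:3]o2)-[c:9]1[c:5]([F:6])ccc(F)[cH:1]1`

Start with what flanks the moving bond, C2-C9, in this molecule: `Clc1c2[c:8]([cH:7]cc1OCC(O)=O)[c:2]([n:3]o2)-[c:9]1[c:5]([F:6])ccc(F)[cH:1]1`. Next to the axis, C5 bears a fluorine, C1 bears a hydrogen, C8 belongs to a fused ring and N3 is bare. C2 sits in the five-membered ring of the fused system, between N3 and C8, and C9 belongs to the fluorinated benzene ring. No bond forms or breaks: this is the passage of two joined aromatic rings through a common plane. The chloro group and the acid side chain hang off the benzo ring, well away from C2-C9. The source of both energies and geometries is OrbMol v2 (a neural network potential).

The forecaster, seeing only the drawing, set aside the meta fluorine, the chloro group and the acid side chain as too distant to matter much. In the flat form it saw two contacts acting at once, with H1 meeting H7 on one side and F6 facing the lone pair of N3 on the other. The first contact looked milder than in biphenyl, because the five-membered ring splays its outer angles apart, yet still real, since C8 pushes H7 toward the bond. The second involved little crowding, but two electron-rich centres repelling each other added a clear electrostatic penalty. Flattening won back some conjugation to offset part of the cost, although the imine-like C2 and the electron-poor aryl ring conjugated only moderately. It therefore pictured a twisted minimum, somewhat more twisted than for an unsubstituted phenyl, with the fluorine adding repulsion. It settled on a modest barrier, above that of a simple biaryl with the same ring sizes, on account of the fluorine and nitrogen repelling each other.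

Now for what the calculation gave. At the transition state C8 faces C1 and N3 faces C5. The dihedral angle C8-C2-C9-C5 is 180° in the transition structure. In the first minimum the twist of one ring against the other is about 45°, at the saddle point 0°, in the second minimum about 45°. Where C8 passes C1, the nearest approach is H7···H1 at 1.90 Å. Where N3 passes C5, the nearest approach is N3···F6 at 2.62 Å. The potential approximates ωB97M-V with def2-TZVPD. In the first minimum C2-C9 is 1.47 Å, at the transition state 1.48 Å, in the second minimum 1.47 Å. The angle C2-C9-C1 moves from 119° in the first minimum to 120° at the transition state and to 120° in the second minimum. Barriers count from the starting form, as gas-phase electronic energy. The path takes a climb of 2.6 kcal/mol to the saddle point. One initial conformer lies behind the barrier. The end lies at 0.1 kcal/mol against the start, which counts as level. The passage with C8 facing C5 was not computed.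

Time for the scorecard. On the barrier the forecaster named 3.5 kcal/mol, which is 0.9 kcal/mol too high. The guess of 41° for the twist at the start was about 4° too narrow.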